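`C/[N:2]=[C:9](\C1CC1)[N-:7][N+:1]#[C:6]c1ccc(Br)cc1`

The bond to make is C6-N2, and the bonds to rework are C6-N1, C9-N2 and N7-C9, all on this drawing: `C/[N:2]=[C:9](\C1CC1)[N-:7][N+:1]#[C:6]c1ccc(Br)cc1>>C[n:2]1[c:9](C2CC2)[n:7][n:1][c:6]1-c1ccc(Br)cc1`. As drawn, from left to right, this step is a ring closure of an N-imidoyl nitrile imine to a 4H-1,2,4-triazole.

The reactant is an open chain, read here from its methyl end. N2 carries the methyl group and is double-bonded to C9. C9 carries a cyclopropyl group and is single-bonded to N7. N7 bears the formal negative charge and is single-bonded to N1. N1 bears the formal positive charge and is triple-bonded to C6, and C6 carries a para-bromophenyl group. N2 and C6 stand at the two ends of this five-atom chain, and the new C6-N2 bond joins them. C6-N1 drops from a triple to a double bond. C9-N2 drops to a single bond, and N7-C9 rises to a double bond.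

What is new in the product is a neutral five-membered ring, with both formal charges gone. N2 now has three single bonds, to the methyl carbon, to C9 and to C6, and C6 has its new bond to N2 beside a double bond to N1.

Measured from the reactant at its lowest located minimum, the two barriers share one level, B3LYP-D3(BJ)/def2-SVP in the gas phase, which also gave geometries and harmonic frequencies; in this class one molecule passes through the saddle point. To the electronic barrier is added the change in zero-point energy, the energy that a molecule's vibrations keep even at absolute zero. This step's barrier goes from 4.4 kcal/mol in electronic energy to 3.9 kcal/mol with zero-point energy: by -0.5 kcal/mol. The median of the corrections over 65 counted steps of this class is -0.5 kcal/mol; between -0.6 kcal/mol and -0.4 kcal/mol lie four of five; the step told here lies inside that range. An estimate for a further step of the class: its electronic barrier with 0.5 kcal/mol taken off, give or take 0.1 kcal/mol; at least four counted steps in five bear that out. Here: 4.4 kcal/mol less 0.5 kcal/mol leaves 3.9 kcal/mol, against 3.9 kcal/mol computed: 0.0 kcal/mol apart, inside the margin.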